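`CO[B:9](OC)[CH2:2]/[CH:8]=[CH:7]/C(C)=O`

B9-C7 has to form and B9-C2 has to break, in this reaction as drawn: `CO[B:9](OC)[CH2:2]/[CH:8]=[CH:7]/C(C)=O>>CO[B:9](OC)[C@@H:7](C(C)=O)[CH:8]=[CH2:2]`. As drawn, from left to right, this step is a 1,3-borotropic shift of an allylboron compound.

The reactant is one open-chain molecule with a boron atom at one end and a ketone at the other. B9 carries two methoxy groups through their oxygen atoms, and its third bond goes to C2, a methylene carbon. C2 is joined by a single bond to C8. C8 and C7 share a carbon-carbon double bond, drawn as the E isomer, and each of them carries one hydrogen. C7 also carries the acetyl group, whose carbonyl carbon stands directly on the double bond. Every atom is drawn neutral.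

Four bonds change, all among the atoms B9, C2, C8 and C7. B9-C7 forms, a new bond from boron to the carbon that carries the acetyl group. B9-C2 breaks, and C2 keeps its two hydrogens. C2-C8 rises to a double bond, and C8-C7 drops to a single bond. The methoxy groups remain on B9, and B9 has three bonds on both sides of the arrow, two to oxygen and one to carbon. The acetyl group remains on C7. Reactant and product have the same atoms, so they are isomers.

What is new in the product is a terminal vinyl group made of C8 and C2, and a boron-carbon bond at C7. C7 now bears B9, the acetyl group, C8 and one hydrogen, four different groups, and it is a stereocentre, drawn with one configuration.

B3LYP-D3(BJ)/def2-SVP for energies, geometries and harmonic frequencies alike, an ideal gas at 298.15 K and 1 atm; in this class one molecule passes through the saddle point, and barriers count from the reactant at its lowest located minimum. Added here are the changes in zero-point energy and thermal enthalpy and the entropy term, which is minus the temperature times the change in entropy. A correction of +1.5 kcal/mol leads from 37.0 kcal/mol in electronic energy to 38.5 kcal/mol in free energy. The entropy term alone comes to +3.0 kcal/mol: a single molecule keeps its translation and nearly all its rotation on the way to the saddle point. In the 131 reactions counted for this class the median correction is +2.8 kcal/mol, four in five from +1.4 kcal/mol to +4.1 kcal/mol; here it lies inside that range. A margin of 1.4 kcal/mol around the electronic barrier plus 2.8 kcal/mol took in at least four in five of these reactions: keep it for a further reaction. This reaction's own sum, 39.8 kcal/mol, misses the computed 38.5 kcal/mol by 1.3 kcal/mol: inside the margin.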